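`C1[C@H]2C[O:8][CH2:5][C@@H]12`

Two hydrogens, H5a and H5b, sit on the reacting carbon C5 in `C1[C@H]2C[O:8][CH2:5][C@@H]12>>C1[C@H]2C[O+:8]=[C-:5][C@@H]12.[H][H]`, and its neighbour O8 is an ether oxygen. The steps of its class are taken from two public data sets and computed anew: those in which the same pattern of bonds between the same elements forms, breaks and changes in order.

What is the reactant? `C1OC[C@H]2C[C@@H]12` is a bicyclic ether of five carbons and one oxygen, with no further substituent. A five-membered ring, made of one oxygen and four carbons, shares one carbon-carbon bond with a three-membered carbon ring.

What stands around C5 and O8? C5 is a methylene carbon, and its two neighbours beyond the hydrogens are O8 and one of the two methine carbons shared by both rings. O8 is bonded to C5 and to a second methylene carbon, which is joined to the other shared methine carbon. A third methylene carbon closes the three-membered ring. None of the bonds among these carbons changes.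

Which bonds change? The C5-H5a bond breaks and the C5-H5b bond breaks, in the same step. H5a-H5b forms, and the two hydrogens leave as `[H][H]`. O8-C5 rises to a double bond. At the saddle point C5, H5a and H5b form a ring of three atoms, and O8-C5 lies outside that ring.

What do the reacting atoms bear in the product? `[C-:5]1=[O+:8]C[C@@H]2C[C@H]12` keeps both rings. O8 now bears a formal positive charge. C5 bears a formal negative charge and no hydrogen.

Geometries from B3LYP-D3(BJ)/def2-SVP; on them electronic energies in the gas phase, barriers from the minimum at the reactant end of the path. Between M06-2X/def2-TZVP and ωB97M-V/def2-TZVP this step's barrier moves by -2.8 kcal/mol: from 91.1 kcal/mol to 88.3 kcal/mol. For that change the class's median is -2.8 kcal/mol over 75 steps computed alike; eight of ten lie between -3.0 kcal/mol and -2.5 kcal/mol; this step lies inside that span. In eight of ten or more of these steps the class's median, added to the barrier at M06-2X/def2-TZVP, gave the barrier at ωB97M-V/def2-TZVP to within 0.3 kcal/mol: on a next step of the class computed alike allow for that much. For this step too the sum came within the allowance: 88.3 kcal/mol, 0.0 kcal/mol from its barrier at ωB97M-V/def2-TZVP; with nothing added the two barriers lie 2.8 kcal/mol apart; this step is one of the 75 steps counted.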